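The bonds to make and break, by atom label, in `[H]/N=C(\C[C:5](C)([NH2:4])[CH3:6])[CH:7]=[O:3]>>[H]/N=C(\C/[C:5](C)=[N:4]/[H])[CH:7]([OH:3])[CH3:6]`: C6-C7 and O3-H4 form, C5-C6 and N4-H4 break. The steps of one class all share one pattern of changing bonds between the same elements; in this step a carbon-carbon bond forms, a hydrogen-oxygen bond forms, a carbon-carbon bond breaks, a hydrogen-nitrogen bond breaks, a carbon-nitrogen single bond becomes a double bond and a carbon-oxygen double bond becomes a single bond; the members are steps that start from one molecule, taken from a public data set and computed anew. Membership goes by the changing bonds and by which of them share an atom, not by what else the molecule bears; the largest member has 10 non-hydrogen atoms.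

The reactant is an open chain. At one end stands the aldehyde group, with C7 double-bonded to O3 and carrying one hydrogen. C7 is attached to an unlabelled carbon that bears an imine nitrogen with its own hydrogen. That same carbon continues through a methylene group to C5. C5 has four non-hydrogen neighbours: the methylene carbon, an unlabelled methyl group, the methyl carbon C6 and the amino nitrogen N4, which carries H4 and one further hydrogen. Two atoms change partners in this one step: C6 passes from C5 to C7, and H4 passes from N4 to O3. C5-N4 rises to a double bond and C7-O3 drops to a single bond. At the saddle point the reacting atoms form a ring of six atoms: C5, C6, C7, O3, H4 and N4. In the product, C5 is an imine carbon whose N4 bears one hydrogen, and C7 is an alcohol carbon bearing the hydroxyl oxygen O3 with the former H4, the methyl group C6 and one hydrogen.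

Electronic energies in the gas phase, barriers from the minimum at the reactant end of the path; both levels on geometries from B3LYP-D3(BJ)/def2-SVP. From B3LYP-D3(BJ)/def2-SVP to ωB97M-V/def2-TZVP this step's barrier goes from 58.5 kcal/mol to 65.6 kcal/mol: by +7.1 kcal/mol. For that change the class's median is +4.8 kcal/mol over 60 steps computed alike; eight of ten lie between +2.3 kcal/mol and +8.0 kcal/mol; this step lies inside that span. Take the barrier at B3LYP-D3(BJ)/def2-SVP of a next step computed alike and add the median of its class; the barrier at ωB97M-V/def2-TZVP should lie within 3.2 kcal/mol of that: it held in eight of ten or more of these steps. If nothing is added, this step's barrier at B3LYP-D3(BJ)/def2-SVP is 7.1 kcal/mol off the one at ωB97M-V/def2-TZVP; the sum with the median, 63.3 kcal/mol, is 2.3 kcal/mol off, within the allowance. This step is itself among the 60 steps counted.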